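A: On seeing `CN[C:5]1([NH:4]C)[CH2:1][CH:2]1O` and `C=C(NC)C(O)NC`, the forecaster thought of a ring opening joined to a shift of an amino group from one carbon to its neighbour.

B: Let us fix the atoms. What do the drawn structures show?

A: The reactant has a three-membered ring of C1, C2 and C5. C5 carries two methylamino groups, one of them through N4, and C2 carries the hydroxyl group. In the product N4 sits on C2. The labelled reaction is `CN[C:5]1([NH:4]C)[CH2:1][CH:2]1O>>CN[C:5](=[CH2:1])[CH:2](O)[NH:4]C`.

B: So C2-N4 forms, while C2-C1 breaks and N4-C5 breaks. And C5-C1?

A: C5-C1 rises to a double bond. The reacting atoms C1, C2, N4 and C5 form a ring of four atoms at the transition state.

B: How did the forecaster get from there to a barrier?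

A: The forecaster reasoned that the amino group remaining on C5 would give its lone pair to C5 as N4 leaves, and that this would keep the cost of loosening that bond down. It reasoned that opening the small ring would help the electrons of the ring bond move toward the new double bond. Against this, the forecaster argued that three bonds changing in one cyclic array would bring charge separation. The expected barrier was therefore below that of an unassisted cleavage of such a ring, though the forecaster thought the lowering would not be dramatic.

B: And the geometry?

A: The forecaster pictured the migrating nitrogen about midway between its old and its new partner. The old bond should be stretched, and the new contact should be the longer of the two. The forecaster reasoned that two bonds would have to break before the alkene is complete, so the transition state was expected to be central.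

B: Then to the computed saddle point. Where is N4 relative to C2?

A: The optimised structure has a C2-N4 distance of 2.16 Å at the transition state, against a C2-N4 distance of 1.46 Å at the product end of the path. On that contact, the blind forecast of 2.05 Å for C2-N4 at the transition state was 0.11 Å too short, which counts as a hit.

B: And the bond that N4 is leaving?

A: It starts from an N4-C5 distance of 1.44 Å at the reactant end of the path, and the saddle point shows an N4-C5 distance of 1.66 Å at the transition state. The forecast of 1.95 Å for N4-C5 was 0.29 Å too long.

B: How far have the bonds come? Say how you count.

A: A convention: by bond order is meant the Wiberg bond order in the IAO basis, by charge the IAO charge, at B3LYP-D3(BJ)/def2-SVP. By that count, C2-C1 has covered 87% of the way to its product bond order at the transition state, and N4-C5 has covered 38% of the way to its product bond order. For the new bond, C2-N4 has covered 30% of the way to its product bond order.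

B: And across the three?

A: Here on average the three forming and breaking bonds stand at 52% of their change in bond order. As to the position of the saddle point, the blind forecast that the transition state would be central holds: the saddle point is central.

B: That leaves the height. Which convention for the energies?

A: For these, unless something else is named, an energy here is an electronic energy at M06-2X/def2-TZVP on geometries from B3LYP-D3(BJ)/def2-SVP in the gas phase, and a barrier is counted from the minimum at the reactant end of the path. The calculation finds a 71.6 kcal/mol barrier in electronic energy above the minimum at the reactant end of the path at M06-2X/def2-TZVP//B3LYP-D3(BJ)/def2-SVP in the gas phase. For the height, the blind forecast of 32.0 kcal/mol for the barrier in electronic energy above the minimum at the reactant end of the path at M06-2X/def2-TZVP//B3LYP-D3(BJ)/def2-SVP in the gas phase was 39.6 kcal/mol too low.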